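The bond changes appear in this drawing of the step: `CC1(C)Nc2nc(N)[nH]c(=O)c2N[C@H]1[C:5](C)=[O:2].[RuH:1]<-1<-2<-3<-4<-56(<-[NH2:4]CC[N]6S(=O)(=O)c6ccc(cc6)C)<-[cH]6[cH]1[cH]2[cH]5[cH]4[cH]36>>CC1(C)Nc2nc(N)[nH]c(=O)c2N[C@H]1[C@@H:5](C)[OH:2].[Ru:1]<-1<-2<-3<-4<-56(<-[cH]7[cH]5[cH]1[cH]4[cH]2[cH]73)[N](CC[NH:4]6)S(=O)(c1ccc(C)cc1)=O`. As the drawing has it, C5-H1 and O2-H4 form, and Ru1-H1 and N4-H4 break. What happens here is the reduction of a carbonyl group by a ruthenium hydride and the amine bound beside it. At the start Ru1 holds benzene and a tosylated ethylenediamine. Ru1 also holds the hydride H1, and N4 of the diamine carries the proton H4. The coordinates and energies were taken from OrbMol v2 (a neural network potential). At the start and at the end the two drawn molecules make up a single complex. This is a single step of the cycle, from a complex taken as formed. The acetyl group, with carbon C5 and oxygen O2, sits on a ring carbon of a tetrahydropterin, beside a ring nitrogen and a gem-dimethyl carbon. The ketone holds no bond to ruthenium in the drawing. The product pairs a secondary alcohol with a ruthenium amido complex.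

The forecaster had the structures, the type of step, the method and a remark on the start, and no number. The forecaster reasoned that H1 on the metal and the acidic proton H4 on N4 could reach the carbonyl together through a closed ring of atoms, with the ketone never attaching to ruthenium. It judged that the sulfonyl group drew electron density from the metal, which tempered the hydride but made H4 more acidic and helped stabilise the amido product, while benzene, a modest donor, left the hydride reasonably but not extremely reactive. It judged that the aliphatic ketone, with a methyl group on one side and a ring carbon on the other, gained little electronic activation from its neighbours and met some crowding. It expected a hydrogen bond from H4 to O2 to pre-organise the starting complex and deepen the reference minimum. It expected a concerted, asynchronous step, with the hydride moving first and the proton following late or almost without a barrier of its own. It reasoned that the gain from the new bonds largely offset the loss of the old ones, and that nitrogen donation and the alcohol staying hydrogen-bonded to the nitrogen supported the amido metal centre, leaving the step slightly uphill. At the transition state it expected the hydride about halfway across.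

OrbMol v2 aims to copy ωB97M-V/def2-TZVPD, and a small network trained at that level on like steps corrected its electronic energies. Zero-point energy is missing from the electronic energies, while a hydrogen moves in this step. Barriers are counted from the starting minimum, as gas-phase electronic energy. The reactant form sits at the foot of a climb of 16.8 kcal/mol to the saddle point. One conformer and arrangement of the partners was followed, and a lower one may exist. The forecast of 10.0 kcal/mol for the barrier turned out 6.8 kcal/mol too low. The second minimum sits 6.7 kcal/mol above the first. The guess of 2.0 kcal/mol for the end minus the start ended up 4.7 kcal/mol too low. The product form faces an activation barrier of 10.1 kcal/mol for the way back.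

Attention turns to the moving hydride. C5-H1 is 1.21 Å at the saddle. On C5-H1 in the transition structure the forecaster named 1.55 Å, which is 0.34 Å too long. Ru1-H1 reads 1.83 Å in the transition structure. The guess of 1.72 Å for Ru1-H1 at the saddle lay 0.11 Å too short. The proton comes next. O2-H4 measures 1.28 Å in the transition structure, and N4-H4 is 1.22 Å at the saddle point. At the saddle point the angle Ru1-H1-C5 comes to 156°, and the angle N4-H4-O2 is 166° at the transition state. O2-C5 stands at 1.33 Å in the transition structure, and at the transition state Ru1-N4 comes to 2.09 Å. At the saddle point the hydride lies nearer to carbon than to the metal but still bridges both, and the proton is on the move. The path runs through to the alcohol, and it is less sure that no ion pair, with the hydride alone moved, lies on the way behind a saddle point of its own. No bond lengths are given for the start and the end, as too few were checked.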